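The reactant `C=C(C)/[CH:7]=[CH:2]/[C:6](C)=[O:4]` is an open chain. C7 carries an isopropenyl group and is drawn with a double bond to C2. C2 is singly bonded to C6, the carbonyl carbon, which bears a methyl group and the oxygen O4. In the product `C=C(C)[CH:7]1[CH:2]2[O:4][C:6]21C` the same four atoms belong to two three-membered rings that share the edge between C2 and C6. To arrive there, C6-C7 forms and C2-O4 forms, while C7-C2 drops to a single bond and C6-O4 drops to a single bond. The labelled reaction is `C=C(C)/[CH:7]=[CH:2]/[C:6](C)=[O:4]>>C=C(C)[CH:7]1[C:6]2(C)[O:4][CH:2]21`.

From the structures alone, the forecaster reasoned that nothing stabilising the reactant would be carried into the product. It reasoned that the delocalisation of the chain and the carbonyl double bond would both be given up for two small fused rings. The product should therefore stand high in energy, and the forecaster expected the saddle point to pay for that cost before either new bond is mature. On the two new bonds, the forecaster argued that the oxygen lone pairs should make O4 the best nucleophilic site and, mistakenly, that C2 should be the electrophilic partner (in an enone the electrophilic end of the alkene is the β carbon, here C7). It thought that closing the carbon-oxygen bond would leave a centre at C7 that the isopropenyl group could stabilise. The forecaster pictured no comparable relief for closing the carbon-carbon bond, so it expected the carbon-oxygen bond to be further along and the carbon-carbon contact to be long.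

The RGD1 data set gives the saddle point and the energies: electronic energies at B3LYP-D3/TZVP in the gas phase, each side as the set optimised it. Ours, on the set's geometries, are the bond orders (Wiberg, IAO basis) and the IAO charges, at B3LYP-D3(BJ)/def2-SVP. The set assigned the saddle point to this reaction with a trained classifier, and it reports no path followed from it at a DFT level.

At the saddle point the reacting atoms form a ring of four atoms, and the optimised structure has C6-C7 at 1.73 Å and C2-O4 at 1.83 Å at the transition state. For the carbon-carbon contact, the forecast of 2.15 Å for C6-C7 was 0.42 Å too long. The forecast of 1.85 Å for C2-O4 was 0.02 Å too long, which counts as a hit. How far has each bond come? The bond orders speak to this: the bond order of C6-C7 at the transition state, 0.64, and that of C2-O4, 0.65, are about the same. In shares of the whole change, C6-C7 has made 68% of its change in bond order at the transition state, and C2-O4 has made 68% of its change in bond order. Setting the two side by side: the blind forecast that C2-O4 would be further along than C6-C7 at the transition state does not hold: at the transition state, C6-C7 and C2-O4 are about equally far along. The other two sides of the four-atom ring appear with a bond order of 1.12 for C7-C2 at the transition state and a bond order of 1.17 for C6-O4. As to the position of the saddle point, the transition state is late.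

How high is the climb? The calculation finds an 82.9 kcal/mol barrier above the reactant. On this quantity, the blind forecast of 60.0 kcal/mol for the barrier was 22.9 kcal/mol too low. The two sides differ by a 69.3 kcal/mol reaction energy. For the way back there remains a reverse barrier of 13.5 kcal/mol above the product.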